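`CC(C)/[CH:1]=[CH:8]/[N+](=O)[O-].C1CC1[C:10](=[O:7])[O:9][OH:5]`

I start with what is drawn. C1 and C8 share a double bond. C1 carries an isopropyl group and C8 carries a nitro group. In the other molecule C10 carries a cyclopropyl ring and the carbonyl oxygen O7. C10 is also joined to O9, O9 to O5, and O5 to H5. I write the step down: `CC(C)/[CH:1]=[CH:8]/[N+](=O)[O-].C1CC1[C:10](=[O:7])[O:9][OH:5]>>CC(C)[C@H:1]1[C@H:8]([N+](=O)[O-])[O:5]1.C1CC1[C:10]([OH:7])=[O:9]`. As drawn, from left to right, this step is an epoxidation of an alkene by a peracid (the Prilezhaev reaction).

Now the bonds. C1-O5 and C8-O5 form, so O5 ends up bridging C1 and C8. O5-O9 breaks and O5-H5 breaks. H5-O7 forms, so H5 ends up on O7. C1-C8 drops to a single bond. O9-C10 rises to a double bond and C10-O7 drops to a single bond.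

How high should this be? The forecaster reasoned that the nitro group would pull density out of the double bond. It expected an electrophilic oxygen transfer to go slowly on such an alkene. The isopropyl group on C1 should push some density back without making up for the nitro group. The cyclopropyl group on C10 should raise the barrier a little. The forecaster concluded that the barrier would stand above that of a simple alkene.

And the energy of the whole step? The forecaster reasoned that two strong carbon-oxygen bonds would replace a weak peroxide bond. It expected the step to be strongly exothermic; it thought the nitro group would matter only a little.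

I need a scale before any number. Here the level is ωB97M-V/def2-TZVP//B3LYP-D3(BJ)/def2-SVP in the gas phase, energies are told in electronic energy and a barrier is measured from the separated molecules, save where something else is named. The calculation gives a 28.1 kcal/mol barrier in electronic energy above the separated molecules at ωB97M-V/def2-TZVP//B3LYP-D3(BJ)/def2-SVP in the gas phase. The blind forecast of 28.0 kcal/mol for the barrier in electronic energy above the separated molecules at ωB97M-V/def2-TZVP//B3LYP-D3(BJ)/def2-SVP in the gas phase turned out 0.1 kcal/mol too low, which counts as a hit.

I move along the kinds of energy. Next comes a 27.7 kcal/mol barrier in electronic energy with zero-point energy above the separated molecules at ωB97M-V/def2-TZVP//B3LYP-D3(BJ)/def2-SVP in the gas phase. After that I take a 27.7 kcal/mol barrier in enthalpy above the separated molecules at ωB97M-V/def2-TZVP//B3LYP-D3(BJ)/def2-SVP in the gas phase. Free energy is the next kind, and here I find a 39.6 kcal/mol barrier in free energy (harmonic, 1 atm) above the separated molecules at ωB97M-V/def2-TZVP//B3LYP-D3(BJ)/def2-SVP in the gas phase. Grimme's treatment of low modes gives each vibration an entropy between that of a harmonic oscillator and that of a free rotor, the softer the vibration the closer to the rotor, while zero-point energy and enthalpy stay harmonic. That treatment brings a 41.0 kcal/mol barrier in free energy (low modes after Grimme, 1 atm) above the separated molecules at ωB97M-V/def2-TZVP//B3LYP-D3(BJ)/def2-SVP in the gas phase. I switch the standard state. Now I note a 37.7 kcal/mol barrier in free energy (harmonic, 1 M) above the separated molecules at ωB97M-V/def2-TZVP//B3LYP-D3(BJ)/def2-SVP in the gas phase. The low-mode treatment comes to a 39.1 kcal/mol barrier in free energy (low modes after Grimme, 1 M) above the separated molecules at ωB97M-V/def2-TZVP//B3LYP-D3(BJ)/def2-SVP in the gas phase.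

So far I have counted from the separated molecules. The other zero is the complex of the two partners. From there the calculation has a 32.6 kcal/mol barrier in electronic energy above the complex of the two partners at ωB97M-V/def2-TZVP//B3LYP-D3(BJ)/def2-SVP in the gas phase. The same zero carries a 33.0 kcal/mol barrier in free energy (low modes after Grimme, 1 atm) above the complex of the two partners at ωB97M-V/def2-TZVP//B3LYP-D3(BJ)/def2-SVP in the gas phase.

Where does the step lead? The path ends at a -51.5 kcal/mol reaction energy in electronic energy between the minima at the two ends of the path at ωB97M-V/def2-TZVP//B3LYP-D3(BJ)/def2-SVP in the gas phase. The step also has a -50.7 kcal/mol reaction energy in electronic energy between the minima at the two ends of the path at B3LYP-D3(BJ)/def2-SVP in the gas phase. I note too a -50.2 kcal/mol reaction energy in electronic energy between the separate, relaxed molecules of the two sides at ωB97M-V/def2-TZVP//B3LYP-D3(BJ)/def2-SVP in the gas phase. The blind forecast of -50.0 kcal/mol for the reaction energy in electronic energy between the separate, relaxed molecules of the two sides at ωB97M-V/def2-TZVP//B3LYP-D3(BJ)/def2-SVP in the gas phase turned out 0.2 kcal/mol too high, which counts as a hit.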